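`CC1(C2CC2)CC[C:2](=[O+:6][O-:1])[CH2:4]C1`

A: The bonds to make and break are H4-O1 and H4-C4, in `CC1(C2CC2)CC[C:2](=[O+:6][O-:1])[CH2:4]C1>>C[C@]1(C2CC2)CC[C:2]([O:6][OH:1])=[CH:4]C1`. H4-O1 forms and H4-C4 breaks, so H4 travels from C4 to O1.

B: What else changes in the drawing?

A: C2 carries the chain of O6 and O1, with a formal plus on O6 and a formal minus on O1. C4 is the ring carbon beside C2, and it holds H4. On the right, C4-C2 rises to a double bond, C2-O6 drops to a single bond, and the formal charges are gone. The ring has six atoms on both sides, and the carbon across from C2 bears a methyl group and a cyclopropyl group.

B: The step drawn here, read from left to right, is a 1,4-shift of a hydrogen from the syn alkyl group of a carbonyl oxide to its end oxygen.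

A: So how high is its saddle point, and how many numbers can go by the name of its barrier?

B: Does the kind of energy move that number? Does the method?

A: We need a convention for a start. What follows is electronic energy at ωB97M-V/def2-TZVP on geometries from B3LYP-D3(BJ)/def2-SVP in the gas phase, with each barrier counted from the reactant at its lowest located minimum, wherever nothing else is named. The shift of H4 has a barrier of 14.7 kcal/mol above the reactant at its lowest located minimum, in electronic energy at ωB97M-V/def2-TZVP//B3LYP-D3(BJ)/def2-SVP in the gas phase.

B: Add the zero-point energy. What comes out?

A: The same saddle point shows a barrier of 12.0 kcal/mol above the reactant at its lowest located minimum, in electronic energy with zero-point energy at ωB97M-V/def2-TZVP//B3LYP-D3(BJ)/def2-SVP in the gas phase.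

B: And enthalpy?

A: Here the step has a barrier of 11.7 kcal/mol above the reactant at its lowest located minimum, in enthalpy at ωB97M-V/def2-TZVP//B3LYP-D3(BJ)/def2-SVP in the gas phase.

B: Free energy next, and the low modes with it.

A: The calculation arrives at a barrier of 12.8 kcal/mol above the reactant at its lowest located minimum, in free energy (harmonic, 1 atm) at ωB97M-V/def2-TZVP//B3LYP-D3(BJ)/def2-SVP in the gas phase. Next comes a barrier of 12.5 kcal/mol above the reactant at its lowest located minimum, in free energy (low modes after Grimme, 1 atm) at ωB97M-V/def2-TZVP//B3LYP-D3(BJ)/def2-SVP in the gas phase.

B: Those two use a gas reference. What of the standard state?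

A: The standard state of a free energy for a dissolved species is the reference concentration, unit molarity, at which that species is counted, in place of a reference pressure. The harmonic treatment then yields a barrier of 12.8 kcal/mol above the reactant at its lowest located minimum, in free energy (harmonic, 1 M) at ωB97M-V/def2-TZVP//B3LYP-D3(BJ)/def2-SVP in the gas phase. With the low modes treated as before, the step stands at a barrier of 12.5 kcal/mol above the reactant at its lowest located minimum, in free energy (low modes after Grimme, 1 M) at ωB97M-V/def2-TZVP//B3LYP-D3(BJ)/def2-SVP in the gas phase.

B: Now hold the structures and swap the method. What does each one give?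

A: One set of structures, the saddle point and the minima on both sides as optimised at B3LYP-D3(BJ)/def2-SVP, gives a barrier in electronic energy above the reactant at its lowest located minimum in the gas phase of 14.9 kcal/mol at B3LYP-D3(BJ)/def2-SVP, 17.5 kcal/mol at B3LYP-D3(BJ)/6-31G(d), 16.1 kcal/mol at M06-2X/6-311+G(d,p) and 14.7 kcal/mol at ωB97M-V/def2-TZVP.

B: And measured against the method of the geometry itself?

A: From B3LYP-D3(BJ)/def2-SVP to B3LYP-D3(BJ)/6-31G(d)//B3LYP-D3(BJ)/def2-SVP the barrier, counted from the reactant at its lowest located minimum, rises by 2.6 kcal/mol; both barriers are in electronic energy in the gas phase. From B3LYP-D3(BJ)/def2-SVP to M06-2X/6-311+G(d,p)//B3LYP-D3(BJ)/def2-SVP the barrier, counted from the reactant at its lowest located minimum, rises by 1.2 kcal/mol; both barriers are in electronic energy in the gas phase.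

B: Where does the step lead?

A: The path shows a reaction energy of -18.5 kcal/mol between the minima at the two ends of the path, in electronic energy at B3LYP-D3(BJ)/def2-SVP in the gas phase. It also shows a reaction energy of -20.9 kcal/mol between the minima at the two ends of the path, in electronic energy at ωB97M-V/def2-TZVP//B3LYP-D3(BJ)/def2-SVP in the gas phase.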